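Which bonds have to be made and broken in `C[C:6](=[O:5])[NH:4][CH:9]=O>>[H]/[N:4]=[C:6](\C)[O:5][CH:9]=O`? You have to make O5-C9 and break N4-C9. A carbon-oxygen bond forms, a carbon-nitrogen bond breaks, a carbon-nitrogen single bond becomes a double bond and a carbon-oxygen double bond becomes a single bond: this step and the other members of its class, steps that start from one molecule, taken from two public data sets and computed anew, share this pattern of bonds. Of a structure only the changing bonds, and which of them have an atom in common, decide on membership; 10 non-hydrogen atoms is the largest member's size. What do you have in the reactant? It is an open chain: acetamide with a formyl group on its nitrogen. N4 bears one hydrogen and is bonded to two carbons, C6 and C9. C6 bears a methyl group and is double-bonded to O5. C9 is the formyl carbon, and it bears a hydrogen and a carbonyl oxygen of its own, an atom without a label. You can see a nitrogen standing between two carbonyl groups, and no atom carries a formal charge. Where does the formyl group have to go? It goes from N4 to O5, and reactant and product are isomers, with nothing added or lost. At the saddle point the reacting atoms C6, N4, C9 and O5 form a ring of four atoms. And what is new in the product? C9 now hangs on O5, C6-N4 rises to a double bond, C6-O5 drops to a single bond, and N4 bears its hydrogen and C6 alone. Counted from the minimum at the reactant end of the path: electronic energies, gas phase, geometries from B3LYP-D3(BJ)/def2-SVP throughout. Between B3LYP/def2-SVP and B3LYP-D3(BJ)/def2-SVP this step's barrier moves by +0.3 kcal/mol: from 43.1 kcal/mol to 43.4 kcal/mol. Of its class 122 steps are computed alike: for them that move has a median of +0.3 kcal/mol, and eight of ten lie between -0.5 kcal/mol and +1.0 kcal/mol: this step lies inside that span. The class's median move is small, +0.3 kcal/mol, so it is the allowance that counts; what carries over to a next step computed alike is the barrier at B3LYP/def2-SVP plus the class's median, with an allowance of 0.8 kcal/mol, as an estimate of the barrier at B3LYP-D3(BJ)/def2-SVP: in the class itself that held for eight of ten or more of the steps. If nothing is added, this step's barrier at B3LYP/def2-SVP is 0.3 kcal/mol off the one at B3LYP-D3(BJ)/def2-SVP; once the median is added the distance is 0.0 kcal/mol (the sum: 43.4 kcal/mol): within the allowance. This step is itself among the 122 steps counted.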